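Look at the two molecules before anything else. The first is `Cl[c:8]1o[cH:5][cH:1][cH:7]1`, a five-membered ring with one oxygen; C8 carries a chlorine, while C5, C1 and C7 each carry a hydrogen. The second is `O=C[C:4](Br)=[CH2:9]`; C4 bears a bromine and the aldehyde group, and C9 is a plain methylene end. What has to happen to reach `O=C[C@@:4]1(Br)[C@H:5]2O[C@:8](Cl)([CH:7]=[CH:1]2)[CH2:9]1`? C8-C9 forms and C5-C4 forms. C7-C1 rises to a double bond, and C9-C4 drops to a single bond. At the transition state the reacting atoms form a ring of six atoms, in the exo shape with the s-cis aldehyde.

How high would you place the barrier from the drawings alone? The forecaster reasoned that the aldehyde group and the bromine activate the alkene. It expected the five-membered ring to be a reluctant partner, since the ring would have to give up its cyclic stabilisation. The forecaster thought that the chlorine would prefer the opposite pairing of ends. It also expected bond making at the substituted C4 to be costly. For the reaction energy, the forecaster reasoned that two new sigma bonds should pay for two pi bonds, and it expected the oxygen-bridged bicycle and the new quaternary carbon to take back part of that gain.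

Now you need a convention: energies are given in electronic energy at ωB97M-V/def2-TZVP//B3LYP-D3(BJ)/def2-SVP in the gas phase, unless something else is named, and a barrier is counted from the separated molecules. With that fixed, the saddle point stands at a barrier in electronic energy above the separated molecules at ωB97M-V/def2-TZVP//B3LYP-D3(BJ)/def2-SVP in the gas phase that comes to 17.7 kcal/mol. On the height of the climb, the blind forecast of 17.0 kcal/mol for the barrier in electronic energy above the separated molecules at ωB97M-V/def2-TZVP//B3LYP-D3(BJ)/def2-SVP in the gas phase lies 0.7 kcal/mol under the calculated value and counts as a hit. The product side closes with a -17.0 kcal/mol reaction energy in electronic energy between the separate, relaxed molecules of the two sides at ωB97M-V/def2-TZVP//B3LYP-D3(BJ)/def2-SVP in the gas phase. The blind forecast of -14.0 kcal/mol for the reaction energy in electronic energy between the separate, relaxed molecules of the two sides at ωB97M-V/def2-TZVP//B3LYP-D3(BJ)/def2-SVP in the gas phase lies 3.0 kcal/mol over the calculated value.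

From where else can you count? The two partners form a complex on the way in, and from there the calculation finds a barrier in electronic energy above the complex of the two partners at ωB97M-V/def2-TZVP//B3LYP-D3(BJ)/def2-SVP in the gas phase that comes to 22.5 kcal/mol. At the geometry's own level, counted from the complex of the two partners the barrier in electronic energy at B3LYP-D3(BJ)/def2-SVP in the gas phase is 7.0 kcal/mol higher than counted from the separated molecules. The depth of the complex is no sharp number here: in a double-zeta basis close partners borrow each other's basis functions, and that lowers both the complex and the transition state by a few kcal/mol against the separated molecules.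

What do other levels make of the same geometries? Here, on the geometries optimised at B3LYP-D3(BJ)/def2-SVP, the saddle point's and those of the minima on both sides, the barrier in electronic energy above the separated molecules in the gas phase comes to 12.3 kcal/mol at B3LYP-D3(BJ)/def2-SVP, 16.3 kcal/mol at B3LYP-D3(BJ)/def2-TZVP, 18.2 kcal/mol at M06-2X/def2-TZVP, 16.0 kcal/mol at ωB97X-D/def2-SVP and 17.7 kcal/mol at ωB97M-V/def2-TZVP. Taking the shifts one at a time, in electronic energy in the gas phase, the change from B3LYP-D3(BJ)/def2-SVP to B3LYP-D3(BJ)/def2-TZVP//B3LYP-D3(BJ)/def2-SVP raises the barrier, counted from the separated molecules, by 4.0 kcal/mol. Next, in electronic energy in the gas phase, the change from B3LYP-D3(BJ)/def2-SVP to M06-2X/def2-TZVP//B3LYP-D3(BJ)/def2-SVP raises the barrier, counted from the separated molecules, by 5.8 kcal/mol. Then, in electronic energy in the gas phase, the change from B3LYP-D3(BJ)/def2-SVP to ωB97X-D/def2-SVP//B3LYP-D3(BJ)/def2-SVP raises the barrier, counted from the separated molecules, by 3.7 kcal/mol.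

And a surrounding medium? For toluene, going from the gas phase to the SMD (solvation model based on density) continuum model of toluene at B3LYP-D3(BJ)/def2-SVP, in electronic energy, moves the barrier, counted from the separated molecules, by 0.3 kcal/mol, which counts as about the same. For acetonitrile, going from the gas phase to the SMD (solvation model based on density) continuum model of acetonitrile at B3LYP-D3(BJ)/def2-SVP, in electronic energy, moves the barrier, counted from the separated molecules, by 0.7 kcal/mol, which counts as about the same.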